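How much energy does this ring demand before it gives up its sulfur? I start from the drawing: `C[C:8]1(C)[C:6](c2ccccc2Cl)=[CH:5][CH2:9][S:1]1(=O)=O>>C[C:8](C)=[C:6](c1ccccc1Cl)[CH:5]=[CH2:9].O=[S:1]=O`. The step drawn here, read from left to right, is a cheletropic loss of sulfur dioxide from a 3-sulfolene to a diene.

I read the ring now. It has five atoms: S1, C8, C6, C5 and C9. S1 carries two oxygens. C8 carries two methyl groups. C6 carries an ortho-chlorophenyl group, and C9 is a methylene. The two carbons on sulfur are plainly different.

Next, the bookkeeping. Two bonds break: C8-S1 and C9-S1. C6-C5 drops to a single bond. C8-C6 rises to a double bond. C5-C9 rises to a double bond. Do the two sulfur contacts open evenly, or does one stretch out of step? I settle that before I touch any energy.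

I begin with the lengths in the ring. The reactant has a C8-S1 distance of 1.88 Å at the reactant end of the path. It also has a C9-S1 distance of 1.84 Å. Now I move to the saddle point, which has a single imaginary frequency of 286i cm-1. The optimised structure there has lengths of 2.30 Å for C8-S1 and 2.40 Å for C9-S1 at the transition state.

Distances alone leave me short, so I turn to bond orders. By bond order is meant the Wiberg bond order in the IAO basis, by charge the IAO charge, at B3LYP-D3(BJ)/def2-SVP. The bond order of C8-S1 at the transition state, 0.34, and that of C9-S1, 0.30, are about the same. C8-S1 has covered 55% of the way to its product bond order at the transition state. C9-S1 has covered 61% of the way to its product bond order. I also check the motion itself: C8-S1 makes up 42% of the stretching of the two breaking bonds in the imaginary mode.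

Where does that place the saddle point on the path? On average the two breaking bonds stand at 58% of their change in bond order at the transition state, and the saddle point is central. Is there any intermediate to worry about? I read the path directly: along the path the bonds change in one stage. The carbon chain at this point shows a C8-C6 bond order of 1.27 at the transition state, a C5-C9 bond order of 1.42 and a C6-C5 bond order of 1.46.

Which way does charge move as the ring opens? I compare sulfur across the path. S1 starts with a charge of 1.88 e on S1 at the reactant end of the path and then carries a charge of 1.48 e on S1 at the transition state. I do the same for the substituted carbon. C8 starts with a charge of -0.12 e on C8 at the reactant end of the path and then carries a charge of 0.01 e on C8 at the transition state.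

Now I can return to my opening question. Unless something else is named, barriers are counted from the minimum at the reactant end of the path and given in electronic energy, in the gas phase, at ωB97M-V/def2-TZVP//B3LYP-D3(BJ)/def2-SVP. The calculation puts the step at a barrier of 34.0 kcal/mol at ωB97M-V/def2-TZVP//B3LYP-D3(BJ)/def2-SVP in the gas phase, in electronic energy, above the minimum at the reactant end of the path. Where does the step end? It ends at a reaction energy of 15.0 kcal/mol at ωB97M-V/def2-TZVP//B3LYP-D3(BJ)/def2-SVP in the gas phase, in electronic energy, between the minima at the two ends of the path.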